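Question: for the exo ring closure between `CC[C:1]1=[CH:4][CH:6]=[CH:9]C1` and `[CH2:2]=[N:5]C` to give `CC[C@]12C=C[C@H](CN1C)C2`, how high is the barrier, how long are the two new bonds at the saddle point, and where along the way does that saddle point lie?

The forecaster could see the drawn structures, the list of bonds that change, and the method and medium that were asked about. It could see no energy, no length and no bond order. The structures themselves say this. Partner A is `CC[C:1]1=[CH:4][CH:6]=[CH:9]C1`, which bears C1, C4, C6 and C9, and partner B is `[CH2:2]=[N:5]C`, which bears C2 and N5. Partner A is a five-membered carbon ring with two double bonds, and C1 carries an ethyl group. Partner B is a carbon-nitrogen double bond with a methyl group on N5. The bond C9-C2 forms and the bond C1-N5 forms. C6-C4 rises to a double bond, while C9-C6 drops to a single bond, C4-C1 drops to a single bond and C2-N5 drops to a single bond. The reacting atoms form a ring of six atoms at the transition state, and the product is a bridged bicyclic amine.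

On the barrier, the forecaster reasoned that neither molecule carries a group that would polarize the pair strongly. It reasoned that joining two free molecules into one would cost translational and rotational freedom, so the climb in free energy should be costly. On the lengths, the forecaster argued that a bond from carbon to nitrogen would develop more slowly than a bond between two carbons, and that the lone pair and the electronegativity of N5 would make it the poorer match for a terminus of the ring. The forecaster thought that the ethyl group on C1 would keep N5 at a distance, since C1 should become a carbon with four carbon or nitrogen neighbours. The new carbon-carbon contact was therefore expected to be the closer of the two. On the position, the forecaster judged that one contact would be well along while the other would trail, so the saddle point should lie midway between the two ends.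

Now the geometry of the optimised saddle point. The carbon-carbon contact comes out as a C9-C2 distance of 2.00 Å at the transition state. The forecast of 2.10 Å for C9-C2 was 0.10 Å too long, which counts as a hit. For the contact to nitrogen the structure has a C1-N5 distance of 2.28 Å. On this second length, the forecast of 2.35 Å for C1-N5 was 0.07 Å too long, which counts as a hit.

The energy comes next, and its convention has to be fixed beforehand: what follows is free energy (harmonic, 1 M) at B3LYP-D3(BJ)/def2-SVP in the gas phase wherever nothing else is named, with each barrier counted from the separated molecules. Splitting the electronic part between the two molecules, the 21.5 kcal/mol of electronic energy to distort partner A, the 14.9 kcal/mol of electronic energy to distort partner B and the electronic interaction energy of -16.1 kcal/mol between them add up to the barrier of 20.3 kcal/mol in electronic energy above the separated molecules at B3LYP-D3(BJ)/def2-SVP in the gas phase. With the thermal terms included, the calculation finds a barrier of 33.0 kcal/mol in free energy (harmonic, 1 M) above the separated molecules at B3LYP-D3(BJ)/def2-SVP in the gas phase. The blind forecast of 33.0 kcal/mol for the barrier in free energy (harmonic, 1 M) above the separated molecules at B3LYP-D3(BJ)/def2-SVP in the gas phase was exactly right, which counts as a hit.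

What remains is the place of the saddle point between the two ends, which is read from bond orders; charges are IAO charges and bond orders are Wiberg bond orders in the IAO basis. For the carbon-carbon bond, C9-C2 has covered 52% of the way to its product bond order at the transition state, and for the bond to nitrogen, C1-N5 has covered 35% of the way to its product bond order. On average the two forming bonds stand at 43% of their change in bond order. As to the position, the blind forecast that the transition state would be central holds: this is a central transition state.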